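Start with what hangs on the atoms that react. In `CC[C:4]#[N+:5][O-:9]` the carbon C4 carries an ethyl group and is joined through N5 to O9, an oxygen with no other neighbour. The three-atom unit thus has a substituted carbon at one end and a lone oxygen at the other. In `[CH2:3]=[C:6](F)C(=O)OC` the double bond C3-C6 has two different ends: C3 is a plain methylene with two hydrogens, while C6 carries a fluorine and the methyl ester group.

Each end of the alkene can meet each end of the other molecule, and that gives a fork with two products. On the substituted carbon at oxygen path, C4-C3 forms and O9-C6 forms, which leads to `CC[C:4]1=[N:5][O:9][C@:6](F)(C(=O)OC)[CH2:3]1`. On the substituted carbon at carbon path, C4-C6 forms and O9-C3 forms, which leads to `CC[C:4]1=[N:5][O:9][CH2:3][C@@:6]1(F)C(=O)OC`. Either way C3-C6 drops to a single bond, C4-N5 drops to a double bond, and a five-membered ring closes through C4, N5, O9, C3 and C6. The ethyl group stays on C4 in both products. The two rings differ in where the carbon with fluorine and ester sits: beside O9 in the first, beside C4 in the second.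

From the structures alone, one would expect two arguments to pull against each other. The forecaster reasoned that orbital matching alone would pair O9 with C3 and C4 with C6. That pairing would be the substituted carbon at carbon path. The forecaster argued that the ethyl-bearing C4 would meet the bare methylene more easily than the loaded C6. It reasoned that the slim oxygen could approach C6 with less trouble. The forecaster thought that fluorine and the ester should steady the partial positive charge that would build on C6, but it was mistaken about the ester, which withdraws electrons and destabilises such a charge. The forecaster expected that the substituted carbon at oxygen path would have the lower barrier, and it guessed a size for the gap between the two.

The level is ωB97M-V/def2-TZVP//B3LYP-D3(BJ)/def2-SVP in the gas phase and the energies are given in electronic energy, unless something else is named; a barrier is counted from the separated molecules. Take the two barriers. The blind forecast that the substituted carbon at oxygen path would have the lower barrier holds: the barrier in electronic energy above the separated molecules at ωB97M-V/def2-TZVP//B3LYP-D3(BJ)/def2-SVP in the gas phase on the substituted carbon at carbon path, 12.9 kcal/mol, is higher than that on the substituted carbon at oxygen path, 11.4 kcal/mol. The blind forecast of 2.5 kcal/mol for the gap by which the substituted carbon at oxygen path would lie below the other, both barriers taken in electronic energy above the separated molecules at ωB97M-V/def2-TZVP//B3LYP-D3(BJ)/def2-SVP in the gas phase, came out 1.0 kcal/mol too large, which counts as a hit. The substituted carbon at oxygen path is favoured over the substituted carbon at carbon path, of the paths computed, and the barrier in electronic energy above the separated molecules at ωB97M-V/def2-TZVP//B3LYP-D3(BJ)/def2-SVP in the gas phase of the substituted carbon at carbon path lies 1.5 kcal/mol above that of the substituted carbon at oxygen path.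

Next come the saddle points themselves. The charges are IAO charges and the bond orders are of Wiberg's kind, in the IAO basis, at B3LYP-D3(BJ)/def2-SVP. The transition state is early in both paths. How far have the new bonds come on each path? The mean share of their change in bond order that the two forming bonds have made at the transition state of the substituted carbon at carbon path, 31%, is larger than that at the transition state of the substituted carbon at oxygen path, 25%. Do the two new bonds of a path keep pace with each other? At the transition state of the substituted carbon at oxygen path, O9-C6 is less advanced than C4-C3. At the transition state of the substituted carbon at carbon path, O9-C3 and C4-C6 are about equally far along. The same question has a single measure as well: the synchronicity at the transition state of the substituted carbon at oxygen path, 0.69, is smaller than that at the transition state of the substituted carbon at carbon path, 0.96.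

A chemist also wants to know where the charge sits at these two saddle points. Begin at the ethyl-bearing carbon. The charge on C4 at the transition state of the substituted carbon at oxygen path, 0.05 e, and that at the transition state of the substituted carbon at carbon path, 0.05 e, are about the same. The oxygen end comes next. The charge on O9 at the transition state of the substituted carbon at carbon path, -0.30 e, is more positive than that at the transition state of the substituted carbon at oxygen path, -0.33 e. On the alkene side stand C3 with a charge of -0.33 e at the transition state of the substituted carbon at oxygen path and C6 with a charge of 0.26 e. The alkene carbons of the other path come to C6 with a charge of 0.19 e at the transition state of the substituted carbon at carbon path and C3 with a charge of -0.24 e.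

The two ring products can be set side by side as well. The reaction energy in electronic energy between the separate, relaxed molecules of the two sides at ωB97M-V/def2-TZVP//B3LYP-D3(BJ)/def2-SVP in the gas phase on the substituted carbon at oxygen path, -54.5 kcal/mol, is lower than that on the substituted carbon at carbon path, -45.8 kcal/mol. A second pair of barriers remains for the same two saddle points. The barrier in electronic energy above the separated molecules at B3LYP-D3(BJ)/def2-SVP in the gas phase on the substituted carbon at oxygen path, 6.3 kcal/mol, is lower than that on the substituted carbon at carbon path, 8.5 kcal/mol.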